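What is the barrier of this step in two kinds of calculation on one set of geometries, where does it stand among the steps of its class, and what is to be allowed for on a next step of that class? In `C[C:7]#[N+:8][S-:5].CC[C:6](C1CC1)=[O:9]>>CC[C@@:6]1(C2CC2)[S:5][N:8]=[C:7](C)[O:9]1`, a methyl group sits on C7, and an ethyl group and a cyclopropyl group sit on C6. As drawn, from left to right, this step is a 1,3-dipolar cycloaddition of a nitrile sulfide to a carbonyl group. In `C[C:7]#[N+:8][S-:5]`, C7 is triple-bonded to N8, N8 carries the formal positive charge and is singly bonded to S5, and S5 carries the formal negative charge and has no other neighbour. In `CC[C:6](C1CC1)=[O:9]`, the ketone, C6 is double-bonded to O9, and O9 has no other neighbour. Besides O9, C6 bears the methylene end of the ethyl group and one ring carbon of the cyclopropyl group, so the three-membered ring stands directly on the carbonyl carbon. The two ends of the nitrile sulfide are C7 and S5, and each finds its partner in the carbonyl group. Two bonds form: C7-O9 joins the carbon end to the oxygen, and S5-C6 joins the sulfur end to the carbonyl carbon. O9-C6 drops to a single bond. C7-N8, a triple bond in the reactant, is a double bond in the product. New in `CC[C@@:6]1(C2CC2)[S:5][N:8]=[C:7](C)[O:9]1` is a five-membered ring of C6, S5, N8, C7 and O9, free of formal charges. C7 now bears the methyl group, O9 and N8, and C6 is a stereocentre bearing the ethyl group, the cyclopropyl group, S5 and O9. Both barriers are electronic energies in the gas phase, counted from the separated molecules, on geometries from B3LYP-D3(BJ)/def2-SVP. From B3LYP-D3(BJ)/def2-SVP to ωB97M-V/def2-TZVP this step's barrier goes from 5.2 kcal/mol to 7.8 kcal/mol: by +2.6 kcal/mol. Its class, 44 steps computed alike, has a median of +2.9 kcal/mol for that change, with eight of ten from +2.0 kcal/mol to +4.1 kcal/mol: this step lies inside that span. Add the class's median to a barrier at B3LYP-D3(BJ)/def2-SVP: in eight of ten or more of these steps the sum lay within 1.2 kcal/mol of the barrier at ωB97M-V/def2-TZVP; on a next step of the class allow for as much. For this step the sum is 8.1 kcal/mol and the barrier at ωB97M-V/def2-TZVP 7.8 kcal/mol: 0.3 kcal/mol apart, within the allowance; taken as it is, the barrier at B3LYP-D3(BJ)/def2-SVP misses that at ωB97M-V/def2-TZVP by 2.6 kcal/mol; this step is itself among the 44 steps counted.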